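In `O=[C:9]=[CH:2]/[CH:5]=[C:1](/C1CCCC1)[CH:8]=[CH2:4]>>O=[C:9]1[CH2:4][CH:8]=[C:1](C2CCCC2)[CH:5]=[CH:2]1`, the one bond that has to form is C9-C4, and no bond breaks outright. C2-C5 and C1-C8 each rise to a double bond, while C9-C2, C5-C1 and C8-C4 each drop to a single bond.

As drawn, from left to right, this step is a six-electron ring closure of a dienylketene to a cyclohexa-2,4-dienone.

The drawn structures show what stands around these bonds. C9 is the central carbon of the ketene: it carries the oxygen and is joined to C2. C4 is a methylene end, bonded only to C8 in the reactant. The cyclopentyl group sits on C1, an inner atom of the chain, and none of its own bonds appears among those that change. The drawn product keeps the carbonyl oxygen, holds a six-membered ring and carries the cyclopentyl group as a substituent on that ring.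

Charges are IAO charges and bond orders are Wiberg bond orders in the IAO basis, at B3LYP-D3(BJ)/def2-SVP.

Six bonds change, and the drawing gives them no timing. How long is C9-C4 at the transition state, and how far has it come? Where do the other five bonds stand at that point? What charges do the two joining carbons carry?

The optimised structure has C9-C4 measuring 2.20 Å at the transition state and C9-C4 with a bond order of 0.29. C9-C4 has made 28% of its change in bond order. The two bonds headed for double bonds appear as C2-C5 with a bond order of 1.28 and C1-C8 with a bond order of 1.24. The three bonds headed for single bonds appear as C9-C2 with a bond order of 1.46, C5-C1 with a bond order of 1.53 and C8-C4 with a bond order of 1.60. On the position along the path, the transition state is early. The closed ring has C9-C4 measuring 1.53 Å at the product end of the path.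

The two joining carbons begin with 0.44 e on C9 at the reactant end of the path and -0.29 e on C4. In the calculation they then carry 0.39 e on C9 at the transition state and -0.33 e on C4.

Does the path pass through any intermediate stage? The path has a single stage.

How high is the climb, and where does the step end? The level is PBE0-D3(BJ)/def2-TZVP//B3LYP-D3(BJ)/def2-SVP in the gas phase and the energies are given in free energy (harmonic, 1 atm), unless something else is named; a barrier is counted from the reactant at its lowest located minimum. The calculation gives a barrier in free energy (harmonic, 1 atm) above the reactant at its lowest located minimum at PBE0-D3(BJ)/def2-TZVP//B3LYP-D3(BJ)/def2-SVP in the gas phase that comes to 9.8 kcal/mol. For the step as a whole, it arrives at a reaction energy in free energy (harmonic, 1 atm) between the separate, relaxed molecules of the two sides at PBE0-D3(BJ)/def2-TZVP//B3LYP-D3(BJ)/def2-SVP in the gas phase that comes to -27.7 kcal/mol.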